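A: Faced with `O1[C@H]([C@H](O)[C@@H]([C@H]1CO)O)c1ccnc(C(N)=O)c1[C:9]#[CH:1].c1cc([N:7]=[N+:4]=[N-:6])ccc1OC>>c1(OC)ccc(cc1)-[n:7]1[c:9]([cH:1][n:6][n:4]1)-c1c(C(N)=O)nccc1[C@H]1[C@@H]([C@@H]([C@H](O1)CO)O)O`, the forecaster thought first of a single transition state in which both new bonds should form. The drawing shows a cycloaddition of an azide to a terminal alkyne that gives the 1,5-triazole. The forecaster was shown the drawings, the changing bonds, the method and what was asked, and no number.

B: What did it think the main cost should be?

A: The forecaster reasoned that bending the azide and the alkyne should be the main expense, along with partly breaking the alkyne pi bond.

B: And the substituents?

A: The forecaster argued that the electron-poor pyridine with its amide should lower the alkyne's acceptor orbital. The methoxyphenyl azide should be the better donor, and that gain should be small. The forecaster pictured C9 flanked on both sides by the amide and the sugar ring. The aryl group on N7 would have to approach that carbon, and that should raise the barrier a little.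

B: Anything pulling the other way in the gas phase?

A: The forecaster reasoned that the hydroxyl groups and amide hydrogens could bind the azide in the gas phase. That contact should lower the apparent barrier, since the energy would be counted from the separated molecules.

B: And the two forming bonds?

A: The forecaster judged that the easy approach of N6 to the terminal carbon C1 should be the more advanced. It expected the contact of N7 with C9 to be the longer one because both partners would bring aryl groups to it.

B: Now the calculation. What is the setting?

A: Gas-phase electronic energy is meant, measured from the separated molecules. The source of both energies and geometries is the neural network potential OrbMol v2. The potential was fitted to ωB97M-V with def2-TZVPD. A small network taught on related steps at the potential's target DFT level corrected geometries and energies alike.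

B: How large is the barrier?

A: The saddle point comes out at a barrier of 14.6 kcal/mol. The blind forecast of 19.0 kcal/mol for the barrier lay 4.4 kcal/mol too high. A single initial conformer lies behind the barrier.

B: And the energy between the two sides?

A: The computation gives a -71.3 kcal/mol reaction energy between the separate, relaxed molecules of both sides.

B: How far have the bonds changed at the transition state?

A: GFN2-xTB supplied both the charges and the Wiberg bond orders. The new bonds show a C1-N6 bond order of 0.33 at the saddle point and a C9-N7 bond order of 0.23. The alkyne and the azide carry a C1-C9 bond order of 2.47, an N7-N4 bond order of 1.45 and an N4-N6 bond order of 2.06.

B: What do the new bonds look like in the triazole?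

A: The ring carries C1-N6 measuring 1.36 Å at the product end of the path and C9-N7 at 1.35 Å at the path's end.

B: Then the lengths at the transition state, with C1-N6 as the opening question.

A: The optimised structure shows C1-N6 at 2.08 Å at the saddle. The guess of 2.05 Å for C1-N6 lay 0.03 Å too short.

B: And C9-N7?

A: Here the geometry shows C9-N7 measuring 2.14 Å in the transition structure. The forecast of 2.28 Å for C9-N7 ended up 0.14 Å too long.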